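A: A benzene ring with methyl groups is joined by a single bond to a second benzene ring, and that second ring carries an imine whose far nitrogen leads through an ethylene link to a piperidine ring bearing a carboxylic acid.

`[CH3:8][c:7]1[c:5]([cH:9]cc(c1)C)-[c:2]1[cH:12]ccc[c:11]1/[CH:3]=[N:10]/NCCN1C[C@H](C(=O)O)CCC1`

B: The moving part is the bond C2-C5 between the benzene rings. The step is a rotation around the bond that joins two aromatic rings, by way of the flat form. Around C2-C5, C11 bears an alkene or imine carbon, C12 bears a hydrogen, C7 bears a methyl group and C9 bears a hydrogen. The source of both energies and geometries is OrbMol v2, which is a neural network potential.

A: The forecaster reasoned that the methyl on C7 and the imine on C11 forced the rings well out of line at the start, at little cost, and placed the twist somewhat short of a right angle, with the imine lying in its own ring's plane beside the other ring's face. The flat form, with those groups on opposite sides, escaped a direct meeting of methyl and imine but set up contacts of the imine unit with H9 and of the methyl with H12. The forecaster took the flattening of a bare pair of rings as a base cost and added a share for each contact. The ring bond was expected to stretch and the outer bonds to splay, while the imine turned from its ring plane to offset some of the cost and the methyl rotated to stagger against H12. The amino acid chain was treated as a spectator unless it folded back. The forecaster committed to that sum as the barrier.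

B: What did the calculation find for the path?

A: At the transition state C11 faces C9 and C12 faces C7. In the form it leaves the twist about C2-C5 is about 70°, at the transition state 4°, in the form it reaches about 70°. For the twist at the start the forecast was 65°, about 5° too narrow. The dihedral angle C11-C2-C5-C7 measures 175° in the transition structure.

B: Which contacts form along the way?

A: Where C11 passes C9, H3···H9 closes to 2.03 Å at the saddle. Where C12 passes C7, the nearest approach is H12···H8 at 1.91 Å.

B: And the frame around the moving bond?

A: C2-C5 runs from 1.49 Å in the form it leaves to 1.51 Å at the saddle point and to 1.49 Å in the form it reaches. The angle C11-C2-C5 runs from 122° in the form it leaves to 124° at the saddle and to 122° in the form it reaches. A turn about C11-C3 comes with the motion.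

B: What level stands behind these numbers?

A: The potential mimics ωB97M-V in def2-TZVPD.

B: And the energy?

A: The scale is gas-phase electronic energy, from the first minimum. The path climbs a 20.8 kcal/mol barrier. The path started from one starting conformer. The step ends 2.0 kcal/mol above its start. The same path gives a barrier of 18.8 kcal/mol for the way back. The guess for the barrier, 12.0 kcal/mol, ended up 8.8 kcal/mol too low.

B: Which passage remains open?

A: The passage with C11 facing C7 was not computed.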